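If I take this cyclobutanone's barrier from two kinds of calculation, how far apart do the two values lie, and what do I allow for on a next step of its class?

Start with what sits on the reacting atoms in `O=[C:4]1[CH2:1][C@@H:2](C2CC2)[CH2:9]1>>O=[C:4]=[CH2:1].C1CC1[CH:2]=[CH2:9]`: C4 is the carbonyl carbon and bears the oxygen, C2 bears a cyclopropyl group and one hydrogen, and C1 and C9 are methylene carbons. The step drawn here, read from left to right, is a [2+2] cycloreversion of a cyclobutanone to a ketene and an alkene. The reactant is a four-membered ring, running C4, C1, C2, C9 and back to C4, so each methylene stands between the carbonyl carbon and C2. Two ring bonds break: C1-C2 and C9-C4. C1-C4 rises to a double bond, which gives the ketene, with the oxygen on C4. C2-C9 rises to a double bond, which gives the alkene, with the cyclopropyl group on C2.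

Both barriers are electronic energies in the gas phase, counted from the reactant at its lowest located minimum, on geometries from B3LYP-D3(BJ)/def2-SVP. Between M06-2X/def2-TZVP and ωB97M-V/def2-TZVP this step's barrier moves by +2.6 kcal/mol: from 47.4 kcal/mol to 50.0 kcal/mol. Eight of ten of the 44 steps of its class computed alike show a move between +1.9 kcal/mol and +3.2 kcal/mol, with a median of +2.2 kcal/mol: this step lies inside that span. For a next step computed alike expect the barrier at ωB97M-V/def2-TZVP within 1.0 kcal/mol of its barrier at M06-2X/def2-TZVP plus the class's median: eight of ten or more of the counted steps lay inside. Taken as it is, this step's barrier at M06-2X/def2-TZVP misses the one at ωB97M-V/def2-TZVP by 2.6 kcal/mol; adding the median gives 49.6 kcal/mol and leaves 0.4 kcal/mol: within the allowance. The 44 steps counted include this step.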